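`C[C@@:4]12CC[C@@H:2]([CH:6]=[N:3]1)[N:1]=[N:8]2>>C[C:4]1=[N:3][CH:6]=[CH:2]CC1.[N:1]#[N:8]`

`C[C@:4]12[C@@H](C(N)=O)C[C@H:2]([CH:6]=[N:3]1)[N:1]=[N:8]2>>C[C:4]1=[N:3][CH:6]=[CH:2]C[C@@H]1C(N)=O.[N:1]#[N:8]`

The two reactions drawn here belong to one class: read from left to right, each is a retro-Diels-Alder loss of dinitrogen from the bridged adduct of an azine and an alkene or allene.

The single change between the two structures is one carbamoyl group: the carbamoyl member carries it on the ring carbon bonded directly to C4, and the hydrogen member has a hydrogen atom at that position. That carbon takes part in no drawn bond change; it is the neighbour of C4, the atom at which C4-N8 breaks. Each reactant is a bicyclic compound with bridgehead atoms C4 and C2, linked by three bridges of two atoms each: N8 and N1 joined by a double bond, N3 and C6 joined by a double bond, and a chain of two ring carbons. C4 also bears a methyl group. In both members, C4-N8 breaks and N1-C2 breaks, and no new bond forms between atoms that were apart. C4-N3 rises to a double bond, C2-C6 rises to a double bond, C6-N3 drops to a single bond, and N8-N1 rises to a triple bond. The products of each reaction are dinitrogen, from N1 and N8, and a six-membered ring holding one nitrogen atom, N3, with the methyl group on C4. In the carbamoyl member this ring keeps the carbamoyl group on the carbon next to C4.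

The two barriers have the same kind of zero: the reactant at its lowest located minimum; electronic energy and the gas phase apply to every barrier here; two barriers that lie 1.0 kcal/mol or less apart count as too close to call; no structure is optimised anew for either level: the geometries are those of B3LYP-D3(BJ)/def2-SVP. At B3LYP/def2-SVP one finds a barrier of 6.8 kcal/mol for the hydrogen member and of 8.0 kcal/mol for the carbamoyl member, a gap of 1.2 kcal/mol with the hydrogen member as the lower. At B3LYP-D3(BJ)/def2-SVP the barrier is 7.1 kcal/mol for the hydrogen member and 8.3 kcal/mol for the carbamoyl member; the gap is 1.2 kcal/mol, and the lower barrier is the hydrogen member's. The change from B3LYP/def2-SVP to B3LYP-D3(BJ)/def2-SVP moves the hydrogen member's barrier by +0.3 kcal/mol and the carbamoyl member's by +0.3 kcal/mol; the gap, the carbamoyl member's barrier less the hydrogen member's, stays at +1.2 kcal/mol: unchanged to the tenth. For the 416 pairs counted in this class, which 385 reactions make up, a single barrier moves by a median of 0.3 kcal/mol, the gap of a pair by a median of 0.1 kcal/mol, signs left aside; eight of ten gaps stay within 0.3 kcal/mol; of the 70 pairs whose gap is called at B3LYP/def2-SVP, the order at B3LYP-D3(BJ)/def2-SVP is the same in 51, the reverse in none and too close to call in 19; the class's count takes in this pair too. For a further pair of this class, take the gap at B3LYP/def2-SVP as the estimate of the gap at B3LYP-D3(BJ)/def2-SVP, usually to within 0.3 kcal/mol; a barrier by itself moves by 0.3 kcal/mol in the median, at least twice as far as a gap (0.1 kcal/mol); these numbers are on the change of level alone, not on how true either level is. This pair's own move of the gap, 0.0 kcal/mol, lies within the 0.3 kcal/mol that covers eight cases of ten; the hydrogen member has the lower barrier at B3LYP/def2-SVP and at B3LYP-D3(BJ)/def2-SVP alike: the order holds.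

How often such an estimate holds was counted on some computed cases of the class; for further cases it may hold less often.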